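Before any energy is trusted, what do the drawn structures say? The diene `C[C:2]([CH:9]=[CH2:5])=[CH2:7]` carries a methyl group on C2, an inner carbon of its chain; C5 and C7 are its two methylene ends. The partner `O=C1CC[CH:3]=[C:6]1Br` is a five-membered ring ketone. Its ring double bond is C3-C6, where C6 bears the bromine and sits next to the carbonyl carbon, while C3 bears a hydrogen and a ring methylene group.

Which bonds must change to reach `C[C:2]1=[CH:9][CH2:5][C@H:3]2CCC(=O)[C@@:6]2(Br)[CH2:7]1`? C5-C3 forms and C7-C6 forms. C5-C9, C2-C7 and C3-C6 each drop to a single bond, and C9-C2 rises to a double bond. At the saddle point the reacting atoms form a ring of six atoms, and the approach is endo. In the product the bromine stays on C6, which now has four heavy neighbours.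

How high is the barrier, and how much does the answer depend on who is asked? A convention has to be fixed beforehand: energies are given in electronic energy at B3LYP-D3(BJ)/def2-SVP in the gas phase, unless something else is named, and a barrier is counted from the separated molecules. The geometries, those of the saddle point and of the minima on both sides, were optimised at B3LYP-D3(BJ)/def2-SVP; every other level is a single point on them. At the geometry's own level the step has a barrier of 12.8 kcal/mol in electronic energy above the separated molecules at B3LYP-D3(BJ)/def2-SVP in the gas phase. What is released on closing the ring? The same treatment yields a reaction energy of -44.9 kcal/mol in electronic energy between the separate, relaxed molecules of the two sides at B3LYP-D3(BJ)/def2-SVP in the gas phase.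

What does another name on the label do to these two numbers? One such single point returns a barrier of 19.4 kcal/mol in electronic energy above the separated molecules at M06-2X/def2-TZVP//B3LYP-D3(BJ)/def2-SVP in the gas phase. As a shift, going from B3LYP-D3(BJ)/def2-SVP to M06-2X/def2-TZVP//B3LYP-D3(BJ)/def2-SVP, in electronic energy in the gas phase, raises the barrier, counted from the separated molecules, by 6.6 kcal/mol. Beside it stands a reaction energy of -42.4 kcal/mol in electronic energy between the separate, relaxed molecules of the two sides at M06-2X/def2-TZVP//B3LYP-D3(BJ)/def2-SVP in the gas phase.

And the remaining level? Here the calculation finds a barrier of 14.4 kcal/mol in electronic energy above the separated molecules at PBE0-D3(BJ)/def2-TZVP//B3LYP-D3(BJ)/def2-SVP in the gas phase, with a reaction energy of -47.0 kcal/mol in electronic energy between the separate, relaxed molecules of the two sides at PBE0-D3(BJ)/def2-TZVP//B3LYP-D3(BJ)/def2-SVP in the gas phase. Against the starting value, going from B3LYP-D3(BJ)/def2-SVP to PBE0-D3(BJ)/def2-TZVP//B3LYP-D3(BJ)/def2-SVP, in electronic energy in the gas phase, raises the barrier, counted from the separated molecules, by 1.5 kcal/mol.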